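`CO[C:4]1=[C:3](C=O)[CH2:6][N:2]=[N:7][CH2:9]1>>CO[C:4]([C:3](C=O)=[CH2:6])=[CH2:9].[N:2]#[N:7]`

`CO[C:4]1=[C:3](Cl)[CH2:6][N:2]=[N:7][CH2:9]1>>CO[C:4]([C:3](Cl)=[CH2:6])=[CH2:9].[N:2]#[N:7]`

One class holds both reactions shown: taken from left to right as drawn, either one is a retro-Diels-Alder loss of dinitrogen from a 3,6-dihydropyridazine to a diene.

The formyl member and the chloro member differ in one group: the formyl member carries a formyl group on C3, and the chloro member carries a chlorine atom on that carbon. On the left-hand side of each reaction stands one molecule, a six-membered ring that holds two nitrogen atoms and bears a methoxy group. Its ring atoms run C3, C6, N2, N7, C9, C4, and the methoxy group stands on C4. On the right-hand side stand two molecules: an open-chain diene and dinitrogen. In both reactions, two bonds of the left-hand side are gone: C6-N2 and C9-N7. C6-C3 and C4-C9, single bonds on the left, are the two double bonds of the diene, with C6 and C9 as its methylene ends. C3-C4, drawn double on the left, is the single bond between them. N7-N2, also drawn double on the left, is the triple bond of dinitrogen. On the left-hand side, the changed group stands directly on C3, an atom whose bonds to C6 and C4 change, and next to C6, an atom of a breaking bond. On the right-hand side, it stands on C3 as an inner carbon of the diene, next to the methylene end C6.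

Both reaction energies are defined alike: the difference between the separate, relaxed molecules of the two sides, with the left-hand side subtracted; which member has the lower, that is the more negative, reaction energy is said only for differences above 1.0 kcal/mol; neither the level nor the medium changes: each number is a reaction energy at B3LYP-D3(BJ)/def2-SVP in the gas phase; structures are not part of the comparison: reactants and products are those of B3LYP-D3(BJ)/def2-SVP, and so are the harmonic frequencies; the conditions behind a free energy are an ideal gas at 1 atm for each molecule, and 298.15 K; two product molecules have more free motion than the one reactant had, and only the free energy counts that gain of entropy. Taken in electronic energy, the reaction energy is -31.2 kcal/mol in the formyl member's case and -35.5 kcal/mol in the chloro member's; the difference comes to 4.3 kcal/mol, and the lower value belongs to the chloro member. In free energy, -45.2 kcal/mol is computed as the reaction energy of the formyl member, -49.4 kcal/mol as that of the chloro member; the difference comes to 4.2 kcal/mol, and the lower value belongs to the chloro member. Subtracting the formyl member's reaction energy from the chloro member's gives the energy of a formal exchange: the chloro member's reaction forwards, the formyl member's backwards. On going from electronic energy to free energy the reaction energy of the formyl member shifts by -14.0 kcal/mol, the one of the chloro member by -13.9 kcal/mol; the difference was -4.3 kcal/mol and becomes -4.2 kcal/mol: a change of 0.1 kcal/mol. For 315 pairs from 253 reactions of the class, the median shift of a reaction energy is 14.8 kcal/mol in size, the median change of a difference 0.4 kcal/mol; eight in ten differences change by 0.8 kcal/mol or less; for the 240 pairs that can be ranked in electronic energy, the ranking in free energy is the same in 216, reversed in none and too close to call in 24; this pair is part of that count. For one more pair from the class, the difference in electronic energy is kept as the estimate in free energy, with 0.8 kcal/mol either way covering eight cases out of ten; of the 240 ranked pairs the ranking survives in 216; for a single reaction energy the median shift is 14.8 kcal/mol, two times the difference's 0.4 kcal/mol or more; the counts compare one setting with the other and give no verdict on the harmonic treatment. The rule, applied to this pair, misses by 0.1 kcal/mol, within the 0.8 kcal/mol allowed; and the chloro member keeps the lower reaction energy from electronic energy to free energy.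

How often such an estimate holds was counted on some computed cases of the class; for further cases it may hold less often.

B3LYP-D3(BJ)/def2-SVP puts the electronic reaction energies too high: on the same geometries ωB97M-V/def2-TZVP gives -37.3 kcal/mol for the formyl member and -41.5 kcal/mol for the chloro member.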